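For the step `C/[CH:9]=[CH:6]/[CH:3]=[CH2:1].Fc1cccc([CH:2]=[O:5])c1>>C[C@@H:9]1[CH:6]=[CH:3][CH2:1][C@H:2](c2cccc(F)c2)[O:5]1`, what barrier and what reaction energy do several levels of theory give on one set of structures?

Two new bonds have to be made, C1-C2 and C9-O5, and none of the drawn bonds breaks outright. C2-O5, C1-C3 and C6-C9 each drop to a single bond, and C3-C6 rises to a double bond. C1 is the methylene end of the diene, and C9 is the carbon that carries the methyl group. C2 is the aldehyde carbon, which bears the fluorophenyl ring. In the product, O5, C2, C1, C3, C6 and C9 make up a ring of six atoms, with the methyl group on C9 and the fluorophenyl ring on C2.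

As drawn, from left to right, this step is a hetero-Diels-Alder reaction of a diene with a heterodienophile.

The saddle point and the minima on both sides were optimised at B3LYP-D3(BJ)/def2-SVP in the gas phase. At that saddle point the reacting atoms form a ring of six atoms, and the shape is endo. Every other level here is a single point on those structures. How high is the barrier at the level of the optimisation, what does each single point give, and by how much do the values differ?

Unless something else is named, barriers are counted from the separated molecules and given in electronic energy, in the gas phase, at B3LYP-D3(BJ)/def2-SVP. For the level of the optimisation, the calculation gives a 17.5 kcal/mol barrier above the separated molecules, in electronic energy at B3LYP-D3(BJ)/def2-SVP in the gas phase. Across the whole step it has a -23.1 kcal/mol reaction energy between the separate, relaxed molecules of the two sides, in electronic energy at B3LYP-D3(BJ)/def2-SVP in the gas phase.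

Next comes a change of basis set alone. This single point yields a 17.2 kcal/mol barrier above the separated molecules, in electronic energy at B3LYP-D3(BJ)/6-31G(d)//B3LYP-D3(BJ)/def2-SVP in the gas phase. For the whole step it yields a -22.8 kcal/mol reaction energy between the separate, relaxed molecules of the two sides, in electronic energy at B3LYP-D3(BJ)/6-31G(d)//B3LYP-D3(BJ)/def2-SVP in the gas phase. With B3LYP-D3(BJ)/def2-SVP as the reference, B3LYP-D3(BJ)/6-31G(d)//B3LYP-D3(BJ)/def2-SVP moves the barrier, counted from the separated molecules, by no more than 0.3 kcal/mol, in electronic energy in the gas phase: the two values count as about the same.

Last comes another functional with another basis set. Here the saddle point stands at a 22.1 kcal/mol barrier above the separated molecules, in electronic energy at ωB97X-D/6-311+G(d,p)//B3LYP-D3(BJ)/def2-SVP in the gas phase. The whole step comes to a -24.8 kcal/mol reaction energy between the separate, relaxed molecules of the two sides, in electronic energy at ωB97X-D/6-311+G(d,p)//B3LYP-D3(BJ)/def2-SVP in the gas phase. With B3LYP-D3(BJ)/def2-SVP as the reference, ωB97X-D/6-311+G(d,p)//B3LYP-D3(BJ)/def2-SVP gives a barrier, counted from the separated molecules, that is 4.6 kcal/mol higher, in electronic energy in the gas phase.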